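Exam question: trace the step `[CH:3](c1cc2c(c(Oc3ccccc3)c1)CC(C)(C)O2)=[O:9].CC1=C(N(C)[C:1]N1C)C.CO>>Cc1c(C)[n+](C)[c:1](n1C)[C@@H:3](c1cc(Oc2ccccc2)c2CC(C)(C)Oc2c1)[O-:9].CO` from its structures to its barrier. How far apart are C3 and C1 in the transition structure?

In kind, the step is an addition of an N-heterocyclic carbene to an aldehyde, with methanol beside the oxygen.

The tetramethylimidazolylidene `CC1=C(C)N([C:1]N1C)C` is a five-membered ring with two nitrogens, each bearing a methyl group, and two further ring carbons, each also bearing a methyl group. Its carbene carbon C1 lies between those nitrogens and has no substituent of its own. In the substrate `CC1(Cc2c(cc(cc2Oc2ccccc2)[CH:3]=[O:9])O1)C`, the aldehyde carbon C3 bears one hydrogen, the double-bonded oxygen O9 and a benzene ring. The phenoxy group and the oxygen of the fused five-membered ring stand meta to the aldehyde group, and both ortho positions carry hydrogen. The methanol `CO` is drawn unchanged on both sides.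

In the product, C3-C1 is a new bond, and C3-O9 turns into a single bond. O9 carries a formal negative charge, a ring nitrogen carries a formal positive charge, and C3 is a stereocentre bearing C1, O9, hydrogen and the benzene ring.

How long is the forming bond at the transition state, and what bond orders do C3-C1 and C3-O9 have there? The bond orders are of Wiberg's kind, computed with GFN2-xTB. The calculation places the two reacting carbons at a C3-C1 distance of 2.08 Å in the transition structure, with a bond order of 0.38 for C3-C1. The aldehyde group shows a bond order of 1.57 for C3-O9. Beside that picture stands a C3-C1 distance of 1.54 Å at the path's end.

How high is the barrier, and where does the step finish? OrbMol v2 (a neural network potential) gave geometries and energies. The potential stands in for ωB97M-V/def2-TZVPD. The electronic energies were corrected by a small network trained on similar steps at the potential's target DFT level. Values are gas-phase electronic energy, measured from the starting minimum; in that minimum the molecules lie together as one complex. The computed climb is a 7.1 kcal/mol barrier. The calculation shows a -4.8 kcal/mol reaction energy from one end of the path to the other, the products lying together as one complex. Only one starting arrangement and conformer of the partners was followed. A hydrogen bond that is not drawn joins a hydroxyl hydrogen of the methanol to O9 at all three points.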